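Two groups flank the reacting double bond in `C/[CH:6]=[CH:2]/CC#N.N#Cc1cccc([C:5](=[O:10])[O:3][OH:8])c1>>C[C@@H:6]1[C@@H:2](CC#N)[O:8]1.N#Cc1cccc([C:5]([OH:10])=[O:3])c1`: a methyl group sits on C6, and a methylene group bearing a cyano group sits on C2, and each of these two carbons also carries one hydrogen. The methylene lies between C2 and the cyano group, which therefore stands next to a reacting atom's substituent and on neither alkene carbon itself. In the other partner, C5 is bonded to a benzene ring, doubly bonded to O10 and singly bonded to O3. O3 is bonded to O8, and O8 carries H8 as its only other substituent. The benzene ring bears a second cyano group, meta to the ring carbon that holds C5.

As drawn, from left to right, this step is an epoxidation of an alkene by a peracid (the Prilezhaev reaction).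

O8 is the atom that passes from the peracid to the alkene. C6-O8 forms and C2-O8 forms, while O8-O3 breaks. In the product `C[C@H:6]1[O:8][C@@H:2]1CC#N`, O8 is bonded to both carbons of the former double bond, and an epoxide with a three-membered ring stands in place of the alkene. C6-C2 drops to a single bond. The methyl group remains on C6 and the cyanomethyl group remains on C2.

H8 moves within the peracid partner. O8-H8 breaks and H8-O10 forms, which places H8 on the oxygen that was drawn as the carbonyl oxygen. The two carbon-oxygen bonds at C5 exchange their drawn orders: O3-C5 rises to a double bond and C5-O10 drops to a single bond. The second product `N#Cc1cccc([C:5](=[O:3])[OH:10])c1` is a carboxylic acid, with O3 as its carbonyl oxygen and O10 as its hydroxyl oxygen. Its benzene ring and the cyano group on that ring are drawn as they were in the peracid.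

Three bonds form and two break, and the remaining three on the list change order, all eight in the same step. Neither cyano group and neither the methyl group nor the methylene group has a bond among them.

How far a bond has come means the share that it has made of its change in Wiberg bond order between the path's two ends; energies are electronic, at B3LYP-D3(BJ)/def2-SVP, in the gas phase, counted from the complex of the two partners. 16.6 kcal/mol is the barrier, -59.5 kcal/mol the reaction energy. The saddle point has C6-O8 at 2.14 Å (bond order 0.27), C2-O8 at 2.04 Å (bond order 0.31), H8-O10 at 1.62 Å (bond order 0.16), O8-H8 at 1.01 Å (bond order 0.71) and O8-O3 at 1.82 Å (bond order 0.53). At the saddle point the several forming and breaking bonds have come 27% of their way on the mean; its class, 176 steps computed alike, has a median of 27%, with eight of ten from 23% to 31%: this step lies inside that span. Cut in two at their median reaction energy, -53.6 kcal/mol, these steps part so: the more downhill half has its saddle points at a median of 27%, the other half at 29%: in this class the bonds have come less far at the saddle points of the more downhill steps; this step is of the more downhill half. Its class beside two others computed alike, in the order of their median reaction energies; each gives that median and the median of how far the bonds have come at the saddle points: this step's class, 176 steps: -53.6 kcal/mol, 27%; a 1,3-shift of a silyl group from carbon to oxygen, 56 steps: -7.7 kcal/mol, 54%; an electrocyclic ring opening of a cyclobutenone to a vinylketene, 697 steps: -1.1 kcal/mol, 59%. On a next step of this step's class allow for 4 points to either side of the class's median: eight of ten or more of its steps lie within that; less far the more downhill that next step is.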